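`CS(=O)(=O)[N:6]=[N+:4]=[N-:8].O=C1NC(=O)[CH:2]=[CH:1]1`

Five atoms, N6, N4, N8, C2 and C1, make up the ring in which the bonds change in this step: `CS(=O)(=O)[N:6]=[N+:4]=[N-:8].O=C1NC(=O)[CH:2]=[CH:1]1>>CS(=O)(=O)[N:6]1[N:4]=[N:8][C@@H:2]2C(=O)NC(=O)[C@H:1]12`. As drawn, from left to right, this step is a 1,3-dipolar cycloaddition of an azide to an alkene. Partner A is `CS(=O)(=O)[N:6]=[N+:4]=[N-:8]`, which bears N4, N6 and N8, and partner B is `O=C1[CH:1]=[CH:2]C(=O)N1`, which bears C1 and C2. N6 carries the sulfonyl group, and N4 stands in the middle of the chain of three nitrogens, with N8 at its free end. In partner B, C1 and C2 sit in a five-membered ring, each joined to a carbonyl carbon. Two bonds form, N6-C1 and N8-C2. As drawn, N6-N4 drops to a single bond, and C1-C2 drops to a single bond. How long are the new bonds at the transition state? How far has each come? Does either partner hand electrons to the other?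

The optimised structure has N6-C1 at 2.08 Å and N8-C2 at 2.05 Å at the transition state. The ring closes with N6-C1 at 1.48 Å at the product end of the path and N8-C2 at 1.48 Å. Here by bond order is meant the Wiberg bond order in the IAO basis, by charge the IAO charge, at B3LYP-D3(BJ)/def2-SVP. The bond order of N6-C1 at the transition state, 0.38, and that of N8-C2, 0.42, are about the same, and on average the two forming bonds stand at 41% of their change in bond order at the transition state. Inside the partners, the saddle point has a bond order of 1.39 for N6-N4, a bond order of 1.42 for C1-C2 and a bond order of 2.10 for N4-N8. Where does this structure lie between reactant and product? The saddle point is central, with a synchronicity of 0.97 at the transition state. Along the path the bonds change in one stage.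

Now the electrons. The transition state carries a net charge of -0.01 e on partner A at the transition state and a net charge of 0.01 e on partner B at the transition state. For the two pairings of frontier orbitals, the gap from the HOMO of partner A to the LUMO of partner B at B3LYP-D3(BJ)/def2-SVP, 5.4 eV, and the gap from the HOMO of partner B to the LUMO of partner A at B3LYP-D3(BJ)/def2-SVP, 5.5 eV, are about the same.

How high is the barrier, and where does the step end? Unless something else is named, an energy here is a free energy (harmonic, 1 M) at ωB97M-V/def2-TZVP on geometries from B3LYP-D3(BJ)/def2-SVP in the gas phase and a barrier is counted from the separated molecules. The climb to the saddle point comes out as a 31.9 kcal/mol barrier at ωB97M-V/def2-TZVP//B3LYP-D3(BJ)/def2-SVP in the gas phase, in free energy (harmonic, 1 M), above the separated molecules. The step ends with a reaction energy of -10.4 kcal/mol at ωB97M-V/def2-TZVP//B3LYP-D3(BJ)/def2-SVP in the gas phase, in free energy (harmonic, 1 M), between the separate, relaxed molecules of the two sides.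

What does it cost, in electronic energy, to bend each partner into shape? The electronic distortion energy of partner A at B3LYP-D3(BJ)/def2-SVP in the gas phase, 25.9 kcal/mol, is larger than that of partner B, 9.3 kcal/mol. Set against the attraction between the bent partners, the 25.9 kcal/mol of electronic energy to distort partner A, the 9.3 kcal/mol of electronic energy to distort partner B and the electronic interaction energy of -25.0 kcal/mol between them add up to the barrier of 10.2 kcal/mol in electronic energy above the separated molecules at B3LYP-D3(BJ)/def2-SVP in the gas phase.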